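Study note on one ring opening. The forecaster could see the drawn reactant `O=[C:5]1[CH2:8]/[C:9](=C\Cc2ccccc2)[O:2]1`, the drawn products, the list of bonds that change, the level and the medium. The forecaster could see no number of the calculation: no energy, no length, no bond order, no charge.

The step drawn here, read from left to right, is a [2+2] cycloreversion of a 4-alkylidene beta-lactone to two ketenes.

Start with the drawing. The reactant is a four-membered ring. Its ring atoms are O2, C5, C8 and C9. C5 carries the carbonyl oxygen and C8 is the methylene carbon. C9 carries the exocyclic double bond, and the far carbon of that double bond bears the benzyl group. C8-C9 breaks and C5-O2 breaks, which leaves two fragments. C5 and C8 end up in the ketene `C=C=O`, and C9 and O2 end up in the ketene `O=C=CCc1ccccc1`.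

What should a reader of the structures make of this? The forecaster expected the two breaking bonds to stretch unequally. It reasoned that the ester bond C5-O2 was the weaker and more polar one, and that it should be far advanced at the transition state. C8-C9 should lag and should still carry real bonding overlap. On the energy, the forecaster reasoned that breaking two sigma bonds to make two high-energy cumulenes was strongly uphill. It expected the barrier to reflect that climb, trimmed somewhat by entropy at the transition state. The forecaster expected a late transition state, because products lying above the reactant should pull its look toward them and elongate both bonds.

For the numbers from here on, the level is PBE0-D3(BJ)/def2-TZVP//B3LYP-D3(BJ)/def2-SVP in the gas phase and the energies are given in free energy (low modes after Grimme, 1 M), unless something else is named; a barrier is counted from the reactant at its lowest located minimum. The energy balance of the step is a reaction energy of 17.0 kcal/mol in free energy (low modes after Grimme, 1 M) between the separate, relaxed molecules of the two sides at PBE0-D3(BJ)/def2-TZVP//B3LYP-D3(BJ)/def2-SVP in the gas phase. How high is the climb? Getting across takes a barrier in free energy (low modes after Grimme, 1 M) above the reactant at its lowest located minimum at PBE0-D3(BJ)/def2-TZVP//B3LYP-D3(BJ)/def2-SVP in the gas phase that comes to 46.8 kcal/mol. The blind forecast of 41.0 kcal/mol for the barrier in free energy (low modes after Grimme, 1 M) above the reactant at its lowest located minimum at PBE0-D3(BJ)/def2-TZVP//B3LYP-D3(BJ)/def2-SVP in the gas phase was 5.8 kcal/mol too low.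

Now the geometry, beginning with the carbon-carbon bond of the ring. That bond goes from C8-C9 at 1.51 Å at the reactant end of the path to C8-C9 at 1.67 Å at the transition state. The forecast of 1.95 Å for C8-C9 was 0.28 Å too long. The ester bond goes from C5-O2 at 1.39 Å at the reactant end of the path to C5-O2 at 2.37 Å at the transition state. The forecast of 2.30 Å for C5-O2 was 0.07 Å too short, which counts as a hit.

The saddle point has a single imaginary frequency of 358i cm-1. C5-O2 makes up 72% of the stretching of the two breaking bonds in the imaginary mode. Next, the electronic side of the same structure. The bond orders are of Wiberg's kind, in the IAO basis and the charges are IAO charges, at B3LYP-D3(BJ)/def2-SVP. The ring oxygen carries O2 with a charge of -0.33 e at the reactant end of the path and then O2 with a charge of -0.54 e at the transition state.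

How far has each bond come? The two breaking bonds show C8-C9 with a bond order of 0.70 and C5-O2 with a bond order of 0.15. The remaining bonds of the step show C8-C5 with a bond order of 1.22 and O2-C9 with a bond order of 1.45. C8-C9 has made 30% of its change in bond order, and C5-O2 has made 85% of its change in bond order. On average the two breaking bonds stand at 57% of their change in bond order. The path has a single stage, and along the path C5-O2 changes before C8-C9. The blind forecast that the transition state would be late does not hold: the transition state is central.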